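A ring of five reacting atoms stands at the saddle point of `CC(=O)[C:8](C)=[N+:6]=[N-:7].COC(=O)C[C:2]#[C:5]C>>COC(=O)C[C:2]1=[C:5](C)[N:7]=[N:6][C@:8]1(C)C(C)=O`: C8, N6, N7, C5 and C2.

What do these atoms carry in the drawn structures? In `CC(=O)[C:8](C)=[N+:6]=[N-:7]`, C8 bears a methyl group and a carbonyl group and is joined by a double bond to N6, and N6 by a double bond to N7, with a positive formal charge on N6 and a negative one on N7. In `C[C:5]#[C:2]CC(=O)OC`, C2 and C5 share a triple bond; C5 bears a methyl group, and C2 a methylene group that leads on to the ester group.

Which bonds change? Two bonds form, C8-C2 and N7-C5. C8-N6 drops to a single bond, and C2-C5, drawn triple on the left, is drawn double on the right. The step drawn here, read from left to right, is a 1,3-dipolar cycloaddition of a diazo compound to an alkyne. The carbonyl group on C8 is s-trans at the saddle point, its oxygen on the side of its bond to C8 away from the double bond C8-N6.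

Where was this saddle point found? The saddle point and the minima on both sides were optimised at B3LYP-D3(BJ)/def2-SVP. Every other level named here is a single point on those structures, with no new optimisation.

What then stays open? How far does the barrier shift when the basis set is exchanged, and how far when another functional comes in as well? How high is the barrier at each level, and what reaction energy belongs to each? Here the level is B3LYP-D3(BJ)/def2-SVP in the gas phase, energies are told in electronic energy and a barrier is measured from the separated molecules, save where something else is named.

The shifts come first, beginning with one basis set in place of another. Going from B3LYP-D3(BJ)/def2-SVP to B3LYP-D3(BJ)/6-31G(d)//B3LYP-D3(BJ)/def2-SVP, in electronic energy in the gas phase, moves the barrier, counted from the separated molecules, by 1.0 kcal/mol: the two values count as about the same. A second basis set, with the same functional, brings its own shift: going from B3LYP-D3(BJ)/def2-SVP to B3LYP-D3(BJ)/def2-TZVP//B3LYP-D3(BJ)/def2-SVP, in electronic energy in the gas phase, raises the barrier, counted from the separated molecules, by 4.7 kcal/mol. The final level differs from the geometry's own in functional and in basis set: going from B3LYP-D3(BJ)/def2-SVP to M06-2X/def2-TZVP//B3LYP-D3(BJ)/def2-SVP, in electronic energy in the gas phase, raises the barrier, counted from the separated molecules, by 7.1 kcal/mol.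

How high is the barrier itself? The geometry's own level assigns this step a barrier of 11.1 kcal/mol in electronic energy above the separated molecules at B3LYP-D3(BJ)/def2-SVP in the gas phase. For the first single point, the calculation has a barrier of 10.1 kcal/mol in electronic energy above the separated molecules at B3LYP-D3(BJ)/6-31G(d)//B3LYP-D3(BJ)/def2-SVP in the gas phase. The second single point gives the step a barrier of 15.8 kcal/mol in electronic energy above the separated molecules at B3LYP-D3(BJ)/def2-TZVP//B3LYP-D3(BJ)/def2-SVP in the gas phase. The final single point gives it a barrier of 18.2 kcal/mol in electronic energy above the separated molecules at M06-2X/def2-TZVP//B3LYP-D3(BJ)/def2-SVP in the gas phase.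

What energy separates the two sides of the step? The geometry's own level assigns it a reaction energy that comes to -49.9 kcal/mol in electronic energy between the separate, relaxed molecules of the two sides at B3LYP-D3(BJ)/def2-SVP in the gas phase. The first single point yields a reaction energy that comes to -52.6 kcal/mol in electronic energy between the separate, relaxed molecules of the two sides at B3LYP-D3(BJ)/6-31G(d)//B3LYP-D3(BJ)/def2-SVP in the gas phase. Next comes a reaction energy that comes to -43.2 kcal/mol in electronic energy between the separate, relaxed molecules of the two sides at B3LYP-D3(BJ)/def2-TZVP//B3LYP-D3(BJ)/def2-SVP in the gas phase. The final single point closes the series with a reaction energy that comes to -46.8 kcal/mol in electronic energy between the separate, relaxed molecules of the two sides at M06-2X/def2-TZVP//B3LYP-D3(BJ)/def2-SVP in the gas phase.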